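At the reactant end of the path two species lie side by side as a complex. One is `CC(C)[O-:5]`, in which O5 carries a formal negative charge and is bonded to a carbon that bears two methyl groups. The other is `[CH3:1][F:3]`, a methyl group whose carbon, C1, holds three hydrogens and the fluorine F3. On the product side stand the ether `CC(C)[O:5][CH3:1]` and the free anion `[F-:3]`. Reading one side against the other, two bonds change. O5-C1 forms. C1-F3 breaks. The formal negative charge that is drawn on O5 at the start is drawn on F3 at the end.

Three things are open. How many stages does the path have? Where on it does the transition state lie? How high is the barrier, and where does the energy stand once F3 has left?

The words need fixing at the outset: by bond order is meant the Wiberg bond order in the IAO basis. As for the energies, the level is B3LYP-D3(BJ)/ma-def2-SVP (with p functions on hydrogen) in a conductor-like polarizable continuum model of acetonitrile and the energies are given in electronic energy, unless something else is named; a barrier is counted from the complex of the two partners; the geometries were optimised in that medium too.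

On the number of stages, the path runs in one stage.

With that settled, the walk along the path can start. The things to look at in the molecule are the distance from O5 to C1 and the distance from C1 to F3, each with its bond order. In the calculation, 27% into the stretch of the path in which the bonds change, the electronic energy at B3LYP-D3(BJ)/ma-def2-SVP (with p functions on hydrogen) in a conductor-like polarizable continuum model of acetonitrile stands at 5.9 kcal/mol above the complex of the two partners; O5-C1 is 2.37 Å long (bond order 0.10), C1-F3 is 1.46 Å long (0.76).

Next comes the top of the profile. Where does it lie on the stretch? The computed path shows that the transition state comes at 51% of the stretch of the path in which the bonds change. How does that place look when it is read from the bonds themselves? Here judged by how far the bond changes have come, the transition state is central.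

How far along the stretch is each bond when its change is at the midpoint? For the bond to oxygen, O5-C1 is half changed at 59% of the stretch of the path in which the bonds change. For the bond to fluorine, C1-F3 is half changed at 54% of that stretch.

Now the height of the top. The profile that has been followed here has a barrier in electronic energy above the complex of the two partners at B3LYP-D3(BJ)/ma-def2-SVP (with p functions on hydrogen) in a conductor-like polarizable continuum model of acetonitrile that comes to 12.5 kcal/mol. A second energy evaluation on the same geometries yields a barrier in electronic energy above the complex of the two partners at ωB97M-V/def2-TZVP//B3LYP-D3(BJ)/ma-def2-SVP (with p functions on hydrogen) in a conductor-like polarizable continuum model of acetonitrile that comes to 14.2 kcal/mol.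

What remains is the product end. There the ether oxygen O5 holds the methyl carbon C1, and F3 is on its own as the anion. The same two distances and bond orders are the things to read, with the energy beside them. At that end, 100% into the stretch of the path in which the bonds change, the electronic energy at B3LYP-D3(BJ)/ma-def2-SVP (with p functions on hydrogen) in a conductor-like polarizable continuum model of acetonitrile stands at 21.4 kcal/mol below the complex of the two partners; O5-C1 is 1.45 Å long (bond order 0.92), C1-F3 is 2.37 Å long (0.04).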